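Student: This step joins two molecules into one; how far, and which way, is its reaction energy corrected between two kinds of energy, and what margin do I keep on a further step?

Tutor: Start from the groups as drawn in `[CH:9]#[N+:5][CH2-:6].C[C:3](C(F)F)=[O:1]>>C[C@@:3]1(C(F)F)[CH:9]=[N:5][CH2:6][O:1]1`. The step drawn here, read from left to right, is a 1,3-dipolar cycloaddition of a nitrile ylide to a carbonyl group. The ylide `[CH:9]#[N+:5][CH2-:6]` has three atoms in a chain: C9, a carbon with one hydrogen, at one end, N5 with a formal positive charge in the middle, and C6, a methylene carbon with a formal negative charge, at the other. The carbonyl partner `C[C:3](=[O:1])C(F)F` is a ketone: C3 bears a methyl group and a difluoromethyl group, and O1 is double-bonded to C3. The product `C[C@@:3]1(C(F)F)[CH:9]=[N:5][CH2:6][O:1]1` is one neutral molecule with a five-membered ring made of C3, C9, N5, C6 and O1. Two bonds form, C9-C3 and C6-O1, and no bond is drawn as broken. C3-O1 drops to a single bond, and the triple bond of the ylide stands as a carbon-nitrogen double bond in the ring. C3 is a stereocentre in the drawing, with one configuration shown.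

Throughout this class two molecules become one; geometries, harmonic frequencies and energies are all computed at B3LYP-D3(BJ)/def2-SVP in the gas phase; for both reaction energies the reactant side's energy is taken off the product side's: a difference between the separate, relaxed molecules of the two sides. This step has an electronic reaction energy of -57.2 kcal/mol; with zero-point energy it stands at -51.0 kcal/mol: a correction of +6.2 kcal/mol. The correction is a change in zero-point energy, the energy that every vibration keeps even at absolute zero: one molecule made from two has more vibrations than the two had together. Across all classes, over 22,029 computed steps in which two molecules become one (none larger than 28 non-hydrogen atoms), the middle one of the corrections is +4.5 kcal/mol; four in five stay between +3.4 kcal/mol and +5.6 kcal/mol; for a similar step of a class not counted here: add 4.5 kcal/mol to its electronic reaction energy; margin 1.1 kcal/mol. That count is mostly of cycloadditions, though, and a whole class of any kind can lie outside its margin. +6.0 kcal/mol is the median correction of 51 counted steps of this one class; four in five of them lie from +5.6 kcal/mol to +6.6 kcal/mol; this step lies inside that range. For a further step of the class: add 6.0 kcal/mol to its electronic reaction energy to obtain the one with zero-point energy; margin 0.6 kcal/mol, as far as that range reaches from the median; such a margin covers the correction alone and says nothing of how accurate either reaction energy is. Here the rule by the count of molecules yields -52.7 kcal/mol and the calculation -51.0 kcal/mol: a gap of 1.7 kcal/mol, outside that rule's margin of 1.1 kcal/mol. The class's rule yields -57.2 kcal/mol plus 6.0 kcal/mol, that is -51.2 kcal/mol, and leaves 0.2 kcal/mol to the computed -51.0 kcal/mol: inside the class's margin of 0.6 kcal/mol; the nearer estimate is the class's.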